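Look at the two structures and start where the forecaster started. The forecaster thought first of a diene and an alkene joining through a ring of reacting atoms. Which groups caught its eye? The forecaster reasoned that the trifluoromethyl group would weaken the diene as a donor, so the barrier should sit above that of an unsubstituted diene with a simple enone. It thought that the acetyl group and the chlorine would still keep the alkene reactive enough. From that balance it guessed its barrier.

What about the two new bonds? The forecaster argued that the bond between the two substituted carbons should be the longer one at the saddle point. It expected the unsubstituted end of the diene to be the more nucleophilic end, so the bond from that end to the carbon next to the carbonyl should be the shorter one. As for the look of the saddle point, the forecaster expected a central transition state.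

Now read the structures yourself before any number comes in. To fix the names, partner A is `[CH2:7]=[CH:6]/[CH:1]=[CH:3]/C(F)(F)F`, which bears C1, C3, C6 and C7, and partner B is `CC(=O)/[CH:2]=[CH:4]/Cl`, which bears C2 and C4. The trifluoromethyl group stands on C3, the acetyl group on C2 and the chlorine on C4, and C7 is a methylene end. C7-C2 forms and C3-C4 forms. C7-C6 drops to a single bond, C1-C3 drops to a single bond, C2-C4 drops to a single bond, and C6-C1 rises to a double bond. The product as drawn is a ring of six carbon atoms with one double bond left in it. The whole change, with its labels, is `FC(F)(F)/[CH:3]=[CH:1]/[CH:6]=[CH2:7].CC(=O)/[CH:2]=[CH:4]/Cl>>CC(=O)[C@@H:2]1[CH2:7][CH:6]=[CH:1][C@H:3](C(F)(F)F)[C@H:4]1Cl`.

How does the path run? In the calculation, the path runs in one stage. The reacting atoms form a ring of six at the saddle point, which is endo and has the acetyl carbonyl group s-cis to the reacting C2-C4 double bond, and the optimised structure there shows a single imaginary frequency of 480i cm-1.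

Where do the two new bonds stand at that point? Take the methylene end. The saddle point has a C7-C2 distance of 2.30 Å at the transition state. On this length, the forecast of 2.18 Å for C7-C2 was 0.12 Å too short, which counts as a hit. Then turn to the other bond, for which the computed geometry has a C3-C4 distance of 2.20 Å. The forecast of 2.36 Å for C3-C4 was 0.16 Å too long. The guess that C3-C4 would be the longer new bond at the saddle point and C7-C2 the shorter does not hold. For scale, the finished ring shows a C7-C2 distance of 1.53 Å at the product end of the path and a C3-C4 distance of 1.54 Å.

How high is the climb? You need a convention for energies here: what follows is electronic energy with zero-point energy at ωB97X-D/def2-TZVP on geometries from B3LYP-D3(BJ)/def2-SVP in the gas phase wherever nothing else is named, with each barrier counted from the separated molecules. With that settled, the calculation finds a barrier of 23.0 kcal/mol in electronic energy with zero-point energy above the separated molecules at ωB97X-D/def2-TZVP//B3LYP-D3(BJ)/def2-SVP in the gas phase. For the barrier, then, the blind forecast of 25.0 kcal/mol for the barrier in electronic energy with zero-point energy above the separated molecules at ωB97X-D/def2-TZVP//B3LYP-D3(BJ)/def2-SVP in the gas phase was 2.0 kcal/mol too high, which counts as a hit. The other side of the path lies at a -38.5 kcal/mol reaction energy in electronic energy with zero-point energy between the separate, relaxed molecules of the two sides at ωB97X-D/def2-TZVP//B3LYP-D3(BJ)/def2-SVP in the gas phase.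

How far have the bonds come when the saddle point is reached? One word on the measure: the charges are IAO charges and the bond orders are of Wiberg's kind, in the IAO basis, at B3LYP-D3(BJ)/def2-SVP. Bond by bond, C7-C2 has made 31% of its change in bond order at the transition state, and C3-C4 has made 39% of its change in bond order. Over the pair, the two forming bonds have made 35% of their change in bond order on average. Does charge move between the two molecules? It does: partner A has given up 0.06 e of charge at the transition state, and partner B has taken up 0.06 e of charge at the transition state. That leaves the character of the saddle point, and here the blind forecast that the transition state would be central does not hold: this is an early transition state.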